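`CC(C)(C)OC[C@@:3]1(F)[N:8]=[N:4]1`

Let's begin with the drawing, and you can do this part with nothing but your eyes. Look at C3, the carbon at the centre of this case. It carries a fluorine atom and a methylene group. That methylene group leads to an oxygen, and the oxygen carries a tert-butyl group, a central carbon with three methyl groups on it. The other two bonds of C3 go to N8 and to N4, and those two nitrogens are joined to each other by a double bond. Count the atoms of the ring in this molecule and you get three.

Here is the step as drawn: `CC(C)(C)OC[C@@:3]1(F)[N:8]=[N:4]1>>CC(C)(C)OC[C:3]F.[N:8]#[N:4]`. The step drawn here, read from left to right, is a loss of dinitrogen from a diazirine to a carbene.

Now read the two sides against each other, atom by atom. On the left C3 has four neighbours; on the right it has two, the fluorine and the methylene group. C3-N8 breaks and C3-N4 breaks in the same step. N8 and N4 stay joined and leave as `N#N`, drawn with a triple bond between them. The oxygen and the tert-butyl group look the same on both sides, so your attention belongs on the three ring atoms.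

We need two conventions for the walk along the path. For everything that comes, barriers are counted from the minimum at the reactant end of the path; unless something else is named they are given in electronic energy, in the gas phase, at B3LYP-D3(BJ)/def2-SVP. Likewise, bond orders are Wiberg bond orders in the IAO basis and charges are IAO charges. Along the path the bonds change in one stage.

Where does the transition state lie? The transition state lies at 33% of the stretch of the path in which the bonds change. Now keep your eye on C3-N8 and C3-N4: 33% of the way along the stretch of the path in which the bonds change the electronic energy at B3LYP-D3(BJ)/def2-SVP in the gas phase lies 36.8 kcal/mol above the minimum at the reactant end of the path; C3-N8 measures 1.72 Å (bond order 0.67), C3-N4 measures 2.01 Å (0.55).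

How high is the barrier? The calculation gives a 36.8 kcal/mol barrier above the minimum at the reactant end of the path, in electronic energy at B3LYP-D3(BJ)/def2-SVP in the gas phase. Right beside it stands a 37.3 kcal/mol barrier above the minimum at the reactant end of the path, in electronic energy at ωB97M-V/def2-TZVP//B3LYP-D3(BJ)/def2-SVP in the gas phase.

And how far have the two breaking bonds come at the transition state? At the transition state the two breaking bonds stand, on average, at 38% of their change in bond order; under 40% counts as early and over 60% as late, so it is early; the per cent of the stretch measures something else, the place on the way.

Stay with C3-N8 and C3-N4 as you go on along the path: 75% of the way along the stretch of the path in which the bonds change the electronic energy at B3LYP-D3(BJ)/def2-SVP in the gas phase lies 23.6 kcal/mol above the minimum at the reactant end of the path; C3-N8 measures 2.24 Å (bond order 0.15), C3-N4 measures 2.51 Å (0.11). The path goes on beyond the point at 75% of that stretch: the energy there is still 11.9 kcal/mol above the minimum at the product end of the path. For the whole step you have a reaction energy between the minima at the two ends of the path, in electronic energy at B3LYP-D3(BJ)/def2-SVP in the gas phase that comes to 11.7 kcal/mol.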